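`[Rh+2:5]<-1<-2<-3<-4([O:4]C(C)=[O:3])(<-[n:6]5c(-c6[cH:1]cccn6)nnc6c5C(C)(C)OC6(C)C)<-[cH-]5[cH]1[cH]4[cH]2[cH]35`

The organic partner is a pyridine ring carrying a triazine on the carbon beside its ring nitrogen, and it sits on rhodium through N6 of the triazine. The triazine is fused to a ring holding one oxygen, with a pair of methyl groups on each carbon beside that oxygen. Your question was this: how high is the barrier for moving H1 from the pyridine ring to the acetate? Here is the step for the half-sandwich rhodium complex of this ligand: `[Rh+2:5]<-1<-2<-3<-4([O:4]C(C)=[O:3])(<-[n:6]5c(-c6[cH:1]cccn6)nnc6c5C(C)(C)OC6(C)C)<-[cH-]5[cH]1[cH]4[cH]2[cH]35>>[Rh+2:5]<-1<-2<-3<-4<-5([c:1]6cccnc6-c6nnc7C(C)(C)OC(C)(C)c7[n:6]56)(<-[cH]5[cH]4[cH]1[cH]3[cH-]25)<-[O:4]=C([OH:3])C`. What happens here is a carbon-hydrogen cleavage at rhodium in which a bound carboxylate takes the hydrogen. In the drawing Rh5-C1 and H1-O3 form while C1-H1 breaks. The source of both energies and geometries is a neural network potential, OrbMol v2. In the starting complex Rh5 holds cyclopentadienyl and acetate. At the start C1 is within reach of Rh5, a contact that is not drawn. Within the acetate, O4 sits on Rh5 and O3 hangs free.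

A forecaster had the drawing, the kind of step and a note on the starting form, with no number in hand, and took the centre for a cationic half-sandwich rhodium fragment. With the acetate held through O4 alone, O3 aimed at H1 and C1 already touching the metal, the forecaster judged most of the cost of opening a site already paid, leaving only the proton shift and a small barrier. The positive charge and bare cyclopentadienyl made the rhodium look electrophilic, while the pyridine ring seemed to acidify H1 and still promised a strong metal-aryl bond, which pointed to an easy transfer. The methyl groups beside N6 seemed to crowd the metal about equally at the start and the saddle, with some penalty as the ring planarised, and closing the metallacycle pushed the pyridine nitrogen towards the triazine nitrogen at a little cost. Against this, the strong Rh5-C1 bond and a bound acetic acid held through O4 suggested a mildly downhill result. At the saddle the forecaster pictured Rh5-C1 as nearly formed and C1-H1 as clearly stretched, with the proton roughly midway to O3.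

Now the calculation. OrbMol v2 was fitted to ωB97M-V/def2-TZVPD; a small network trained at this level on similar steps corrected its electronic energies. The complex holds one positive charge overall, and the counterion was left out. Barriers count from the starting form, as gas-phase electronic energy. The answer to your question is a climb of 8.0 kcal/mol to the saddle point. One initial conformer lies behind the barrier. For the barrier the guess was 7.0 kcal/mol, 1.0 kcal/mol too low. Opening the carboxylate chelate comes before this step and is not in the barrier. Zero-point energy is not part of the electronic energies, while a hydrogen moves in this step.

The proton lands on O3, and O4 stays on Rh5 as the carbonyl oxygen of the bound acetic acid. Counted from the start, the final form is 12.7 kcal/mol lower, which leaves an activation barrier of 20.7 kcal/mol for the way back. The guess for the end minus the start, -4.0 kcal/mol, turned out 8.7 kcal/mol too high.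

Now the geometry. Rh5-C1 stands at 2.20 Å in the transition structure, against 2.53 Å before the step and 2.03 Å after the step. The guess for Rh5-C1 in the transition structure, 2.15 Å, was 0.05 Å too short. C1-H1 is 1.08 Å before the step and 1.26 Å at the transition state. For C1-H1 at the transition state the guess was 1.33 Å, 0.07 Å too long. H1-O3 passes from 1.39 Å at the saddle point to 0.98 Å after the step. The angle C1-H1-O3 measures 170° at the saddle point. Rh5-O4 passes from 2.02 Å before the step to 2.06 Å at the transition state and to 2.14 Å after the step. Rh5-N6 moves from 2.12 Å through 2.14 Å in the transition state to 2.12 Å. The angle O4-Rh5-C1 measures 99° at the saddle point. The angle N6-Rh5-C1 goes from 78° at the saddle point to 79° after the step.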